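The bonds to be made in `C[Si](C)(C)[CH:7]=[N+:2]=[N-:8].CC(=O)[C:4]#[CH:6]>>CC(=O)[C:4]1=[CH:6][C@H:7]([Si](C)(C)C)[N:2]=[N:8]1` are C7-C6 and N8-C4. Of the bonds already drawn, none has to break. C7-N2 drops to a single bond and C6-C4 drops to a double bond. The step drawn here, read from left to right, is a 1,3-dipolar cycloaddition of a diazo compound to an alkyne.

What does the diazo compound bring to the step? Its carbon, C7, carries one hydrogen and a trimethylsilyl group, and a double bond joins it to N2. N2 bears the formal positive charge and is joined by a double bond to N8, the end nitrogen, which bears the formal negative charge.

What does the alkyne bring? Its triple bond runs between C4 and C6. C6 is the end of the chain and carries one hydrogen. C4 carries an acetyl group, a ketone carbonyl with a methyl group on it. This acetyl group and the trimethylsilyl group stand outside the list of bonds that change.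

Which end meets which? As drawn, C7, the carbon of the diazo compound, joins C6, the alkyne carbon with the hydrogen. The end nitrogen N8 joins C4, the alkyne carbon with the acetyl group.

What is new in the product? The two new bonds close a ring of five atoms, and the formal charges are gone from both nitrogens. C7 is drawn as a stereocentre bearing hydrogen and the trimethylsilyl group, C6 bears hydrogen, and C4 bears the acetyl group and the new bond to N8.

The geometries come from B3LYP-D3(BJ)/def2-SVP; the barriers, electronic energies in the gas phase, count from the separated molecules. -1.0 kcal/mol: by so much this step's barrier moves from M06-2X/def2-TZVP, 12.0 kcal/mol, to ωB97M-V/def2-TZVP, 11.0 kcal/mol. Its class, 226 steps computed alike, has a median of -1.9 kcal/mol for that change, with eight of ten from -2.4 kcal/mol to -1.4 kcal/mol: this step lies over the upper end of that span. Add the class's median to a barrier at M06-2X/def2-TZVP: in eight of ten or more of these steps the sum lay within 0.5 kcal/mol of the barrier at ωB97M-V/def2-TZVP; on a next step of the class allow for as much. For this step the sum did not come within the allowance: 10.1 kcal/mol, 0.9 kcal/mol from its barrier at ωB97M-V/def2-TZVP.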